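Take the reaction as drawn and name, by their atom labels, the bonds that have to be made and broken: `N[CH2:4][C:5](N)(C[CH:2]=[O:3])[OH:6]>>N[CH2:4][CH:2](C[C:5](N)=[O:6])[OH:3]`. A carbon-carbon bond forms, a hydrogen-oxygen bond forms, a carbon-carbon bond breaks, a hydrogen-oxygen bond breaks, a carbon-oxygen single bond becomes a double bond and a carbon-oxygen double bond becomes a single bond: this pattern the step shares with the other members of its class, steps that start from one molecule, all from two public data sets, all recomputed alike. In the steps of one class the same bonds change and the same ones share an atom; the members have at most 10 non-hydrogen atoms.

What do you have to make? You make C2-C4 and O3-H6, and you break C4-C5 and O6-H6. Now look at the one molecule you start from. What does C5 carry? It carries four groups: an amino group, the hydroxyl group O6-H6, an aminomethyl group whose methylene carbon is C4, and a methylene group that links it to C2. C2 is the carbon of an aldehyde, double-bonded to O3 and bearing one hydrogen. C4 bears its amino group and two hydrogens. And the two carbon-oxygen bonds? C5-O6 rises to a double bond, and C2-O3 drops to a single bond. At the saddle point the reacting atoms form a ring of six atoms. What do you get? You get a molecule in which C5 is the carbonyl carbon of a primary amide, still bearing its amino group, and C2 is an alcohol carbon bearing the hydroxyl group O3-H6 and the aminomethyl group through the new C2-C4 bond.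

Electronic energies in the gas phase, barriers from the minimum at the reactant end of the path; both levels on geometries from B3LYP-D3(BJ)/def2-SVP. From M06-2X/def2-TZVP to ωB97M-V/def2-TZVP this step's barrier goes from 56.2 kcal/mol to 56.1 kcal/mol: by -0.1 kcal/mol. That move has a median of +0.4 kcal/mol in its class (178 steps computed alike) and runs from -0.5 kcal/mol to +2.2 kcal/mol in eight of ten: this step lies inside that span. In the median the class hardly moves, by +0.4 kcal/mol: what matters is the allowance; for a next step of this class computed alike, add the class's median to its barrier at M06-2X/def2-TZVP and allow 1.8 kcal/mol either way for the barrier at ωB97M-V/def2-TZVP: it held in eight of ten or more of these steps. Taken as it is, this step's barrier at M06-2X/def2-TZVP misses the one at ωB97M-V/def2-TZVP by 0.1 kcal/mol; with the median added it reads 56.6 kcal/mol and misses by 0.5 kcal/mol: within the allowance; here the barrier at M06-2X/def2-TZVP taken as it is lies nearer than the sum. This step is itself among the 178 steps counted.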